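What is made and what is lost when this nitrile sulfide meets this aldehyde?

Take the drawing, `N#CC[C:2]#[N+:6][S-:3].c1csc([CH:4]=[O:1])c1>>N#CC[C:2]1=[N:6][S:3][C@H:4](c2cccs2)[O:1]1`, and read off the groups at the reacting atoms: C2 carries a cyanomethyl group, and C4 carries a hydrogen and a thiophene ring, attached through the ring carbon next to the ring sulfur. The step drawn here, read from left to right, is a 1,3-dipolar cycloaddition of a nitrile sulfide to a carbonyl group.

Two molecules stand on the left. One is `N#CC[C:2]#[N+:6][S-:3]`, where C2 has a triple bond to N6, N6 bears a formal positive charge and S3 a formal negative one. The other is `[O:1]=[CH:4]c1cccs1`, an aldehyde whose C4-O1 bond is drawn double. One molecule stands on the right, `N#CC[C:2]1=[N:6][S:3][C@H:4](c2cccs2)[O:1]1`, and its five-membered ring is made of C2, N6, S3, C4 and O1.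

Two bonds form, and each links the two molecules: the new C2-O1 bond joins one end of the unit C2, N6, S3 to the oxygen, and the new S3-C4 bond joins its other end to the carbonyl carbon. The C2-N6 bond drops from triple to double, and O1-C4 drops to a single bond. The product is drawn with both formal charges gone. C4 becomes a stereocentre, drawn in one configuration.

A reaction energy here is the product side's energy less the reactant side's, taken between the separate, relaxed molecules of the two sides; throughout this class two molecules become one; the geometries, the harmonic frequencies and the energies all come from one level, B3LYP-D3(BJ)/def2-SVP in the gas phase; free energies are for ideal gases at 298.15 K, each species at 1 atm. The correction of this step is +16.1 kcal/mol: its reaction energy is -33.8 kcal/mol in electronic energy and -17.7 kcal/mol in free energy. By itself the entropy term is +13.6 kcal/mol: of two molecules' translation and rotation only one molecule's is left in the product; beside the entropy term stands +2.5 kcal/mol of zero-point energy and thermal enthalpy. Whatever the class, over 22,021 computed steps in which two molecules become one, the largest with 28 non-hydrogen atoms, the median correction is +18.1 kcal/mol, four in five from +16.1 kcal/mol to +19.7 kcal/mol; for a similar step of a class not counted here: add 18.1 kcal/mol to its electronic reaction energy; margin 2.0 kcal/mol. That margin comes from the classes counted, most of them cycloadditions, and does not hold for every class: many steps that join two molecules add only about 15 kcal/mol. In this one class 63 steps are counted: median correction +17.1 kcal/mol, four fifths of them between +15.7 kcal/mol and +18.1 kcal/mol; the step told here stands inside that range. The finer rule puts the reaction energy in free energy of a further step of the class at its electronic reaction energy plus 17.1 kcal/mol, margin 1.4 kcal/mol (how far that range reaches from its median); neither margin says how accurate a reaction energy is at this level: each measures the spread of the correction. For this step the coarser estimate is -15.7 kcal/mol, the computed value -17.7 kcal/mol: 2.0 kcal/mol away, inside the coarser rule's margin of 2.0 kcal/mol. Worked with the class's median, -33.8 kcal/mol plus 17.1 kcal/mol comes to -16.7 kcal/mol, 1.0 kcal/mol from the computed -17.7 kcal/mol, inside the class's margin of 1.4 kcal/mol; on this step the class's rule is the closer of the two. B3LYP-D3(BJ)/def2-SVP puts this step's electronic reaction energy too high: on the same geometries ωB97M-V/def2-TZVP gives -42.4 kcal/mol.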